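`[H]/N=[C:7](\[N:10]=[CH:4]/O)[CH:6](N)[NH2:13]>>[H]/[N:13]=[CH:6]/N.N=[C:7]=[N:10][CH2:4]O` is the first reaction, and its six named atoms are taken in turn. C7 is a carbon with three neighbours: an unlabelled imino nitrogen, doubly bonded to it and carrying a hydrogen, the nitrogen N10, and the carbon C6. N10 is singly bonded to C7 and doubly bonded to C4, a carbon that bears one hydrogen and a hydroxyl group. C6 is a saturated carbon with one hydrogen and two amino groups. One amino group stays unlabelled, the nitrogen of the other is N13, and H13 is one of the two hydrogens on N13. The reactant `[H]/N=[C:7](\[N:10]=[CH:4]/O)[CH:6](N)[NH2:13]` is an open chain, and H13 and C4 stand at the two ends of the sequence H13, N13, C6, C7, N10, C4.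

Read across the arrow, C4-H13 forms, N13-H13 breaks and C6-C7 breaks. C6-N13 rises to a double bond, C7-N10 rises to a double bond, and C4-N10 drops to a single bond. One bond forms and two break, and at the transition state the reacting atoms form a ring of six atoms. Two molecules are there at the end. In the product `[H]/[N:13]=[CH:6]/N` N13 has become an imino nitrogen on C6, next to the untouched amino group. In the product `N=[C:7]=[N:10][CH2:4]O` C7 is doubly bonded to a nitrogen on either side, and C4 has become a methylene carbon that carries the hydroxyl group and the former H13.

`O=[C:2]1[CH2:3][CH2:5][C@@H:14]1O>>O=[C:2]=[CH2:3].O[CH:14]=[CH2:5]` is the second reaction. Its four named atoms are all carbons, and they make up the ring of the reactant `O=[C:2]1[CH2:3][CH2:5][C@@H:14]1O`. C2 is the carbonyl carbon, C3 the methylene group next to it, and C5 the methylene group beyond that. C14 bears a hydrogen and a hydroxyl group, is joined both to C5 and to C2, and is drawn as a stereocentre. C14-C2 breaks and C5-C3 breaks, while C14-C5 rises to a double bond and C3-C2 rises to a double bond. Two bonds break and none forms, and at the transition state the reacting atoms form a ring of four atoms. The products are ketene, `O=[C:2]=[CH2:3]`, and an enol, `O[CH:14]=[CH2:5]`, in which the stereocentre is gone.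

Set side by side, the drawings show several common features. Each reactant carries a hydroxyl group on one of its labelled carbons, and that group keeps its place and its own bonds throughout. Each reaction delivers one fragment with a central carbon doubly bonded on both sides: to two nitrogens in the first reaction, to a carbon and an oxygen in the second reaction. Each also delivers a fragment with one new double bond, carbon to nitrogen in the first reaction, carbon to carbon in the second reaction. The differences are plain too. The reactant of the first reaction is an open chain with four nitrogen atoms and one oxygen; that of the second reaction is a carbocycle with two oxygen atoms and no nitrogen. In the first reaction an atom leaves one partner and takes up another; in the second reaction every atom keeps the neighbours that remain to it. In the first reaction the ring of reacting atoms exists at the transition state alone; in the second reaction it is the ring of the molecule itself. On the counts of molecules and the part of hydrogen, one or more of the bonds that form or break in the first reaction end at a hydrogen atom, in the second reaction none does; both start from one molecule and end as more than one.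

How high is each barrier, and what becomes of it from one kind of energy to the next?

Each barrier is counted from the minimum at the reactant end of the path; all stand at ωB97M-V/def2-TZVP on geometries from B3LYP-D3(BJ)/def2-SVP in the gas phase. Temperature 298.15 K; zero-point and thermal terms from the frequencies at B3LYP-D3(BJ)/def2-SVP. For the first reaction, in kcal/mol: 54.9 in electronic energy, 50.7 with zero-point energy, 50.6 as an enthalpy, 50.8 as a free energy (harmonic, 1 atm), 50.7 as a free energy (low modes after Grimme, 1 M). For the second reaction, in kcal/mol: 52.1 in electronic energy, 49.9 with zero-point energy, 49.7 as an enthalpy, 50.4 as a free energy (harmonic, 1 atm), 50.3 as a free energy (low modes after Grimme, 1 M).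

What does zero-point energy do to each of the two? In the calculation, zero-point energy shifts the first reaction's barrier by -4.2 kcal/mol and the second reaction's by -2.2 kcal/mol; 2.0 kcal/mol lies between the two steps, and the lower one is the first reaction's. And the step from enthalpy to free energy? For that step, going from enthalpy to free energy (harmonic, 1 atm) moves the first reaction's barrier by +0.2 kcal/mol and the second's by +0.7 kcal/mol: about the same step in both. How do the two zero-point steps stand among other computed reactions of their own kind? Among the 2,900 computed reactions from one molecule with a hydrogen among the atoms whose bonds form or break the zero-point step has a median of -3.7 kcal/mol and its first and last tenth at -5.5 kcal/mol and -2.6 kcal/mol: the first reaction's, -4.2 kcal/mol, lies between these two tenths. Among the 4,051 computed reactions from one molecule with no hydrogen among the atoms whose bonds form or break the zero-point step has a median of -1.8 kcal/mol and its first and last tenth at -3.3 kcal/mol and -0.8 kcal/mol: the second reaction's, -2.2 kcal/mol, lies between these two tenths. There remains the change of standard state. From 1 atm to 1 M neither free-energy barrier moves: in each reaction one species becomes one saddle point. From the one end of the series to the other, in electronic energy the first reaction's barrier is the higher by 2.8 kcal/mol, in free energy (low modes after Grimme, 1 M) by 0.4 kcal/mol: the gap has shrunk by 2.4 kcal/mol. Finally, the zero-point step is the lower where a hydrogen is among the atoms whose bonds form or break, as in 82 of 100 pairs of this kind.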